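What becomes of this azide when it gives off dinitrogen, and how high is the barrier to that step?

Start with the drawing: `CC(C)(C)Oc1cccc[c:5]1[C:4](=O)[N:7]=[N+:9]=[N-:3]>>CC(C)(C)Oc1cccc[c:5]1[N:7]=[C:4]=O.[N:9]#[N:3]`. C5 is a carbon of the benzene ring, and it carries the carbonyl carbon C4. The ring carbon next to C5 carries a tert-butoxy group, joined through its oxygen. C4 holds a double bond to oxygen and a single bond to N7, and N7 opens a chain of three nitrogens, N7, N9 and N3, with a formal plus charge on N9 and a formal minus charge on N3. That chain is the azide group.

Now look at the right-hand side. Two molecules stand there: dinitrogen, made of N9 and N3, and an isocyanate, in which N7 sits on the ring at C5 and C4 stands between N7 and its oxygen. Go through what that demands, bond by bond. The N7-N9 bond breaks, and dinitrogen leaves. N9-N3 rises to a triple bond. The C5-C4 bond breaks and the C5-N7 bond forms, so the ring changes its partner at C5 from carbon to nitrogen. C4-N7 rises to a double bond, which gives C4 two double bonds, one to N7 and one to its oxygen. Two bonds break, one forms, two gain in order, and all of that belongs to one step with one saddle point between the two ends. The tert-butoxy group appears unchanged on the right, on the ring carbon next to C5, and none of its bonds stands among those that change. The carbonyl oxygen stays on C4.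

No structure was relaxed in a solvent: each number there rests on single points at the gas-phase geometries and is set against the gas phase; energies are electronic, at B3LYP-D3(BJ)/def2-SVP, the barrier counted from the minimum at the reactant end of the path; 0.5 kcal/mol or less counts as about the same. For this step the calculation gives a barrier of 35.2 kcal/mol in the gas phase. In acetonitrile the conductor-like model lowers the barrier by 1.8 kcal/mol and SMD lowers it by 1.3 kcal/mol. In toluene the conductor-like model lowers the barrier by 1.0 kcal/mol and SMD lowers it by 0.3 kcal/mol: the second counts as about the same as in the gas phase. In the conductor-like model the barrier comes out 0.8 kcal/mol lower in acetonitrile than in toluene. The charges are IAO charges. The labelled atoms as drawn are the ring carbon C5, the carbonyl carbon C4 and the three azide nitrogens N7, N9 and N3; at them the C5-N7 bond forms, the C5-C4 and N7-N9 bonds break, C4-N7 rises to a double bond and N9-N3 rises to a triple bond. The labelled atoms bear 0.42 e less charge, whatever its sign, at the transition state than at the reactant end of the path. In every 100 steps computed alike whose labelled atoms bear over 0.10 e less charge, signs aside, at the transition state, acetonitrile in the conductor-like model lowers the barrier in 31, raises it in 34 and leaves it about the same in 35: this step belongs to the 31 with the lower barrier; in SMD acetonitrile lowers this step's barrier. With the geometries unchanged, a better level, ωB97M-V/def2-TZVP, gives this step a gas-phase barrier of 26.8 kcal/mol.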